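`c1(c2c(oc(-c3cc([c:10]([c:5]([cH:6]3)-[c:1]3[c:8]4[o:9]c(cc(=O)c4c(O)c[c:2]3[OH:7])-c3cc(c(cc3)O)O)[OH:4])O)cc2=O)cc(c1)O)O`

The part that moves is the C5-C1 bond, the link between the aromatic ring holding C5 and the aromatic ring holding C1. O9 sits in the oxygen-containing ring fused onto the C1 ring. The outer fused ring system and the dihydroxyphenyl ring just ride along on these rings.

`c1(c2c(oc(-c3cc([c:10]([c:5]([cH:6]3)-[c:1]3[c:8]4[o:9]c(cc(=O)c4c(O)c[c:2]3[OH:7])-c3cc(c(cc3)O)O)[OH:4])O)cc2=O)cc(c1)O)O`

What happens here is a biaryl-type turn through the plane. Of the four atoms beside the axis, C10 bears a hydroxy group, C6 bears a hydrogen, C2 bears a hydroxy group and C8 belongs to a fused ring. The neural network potential OrbMol v2 yielded geometries and energies.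

The forecaster saw oxygen-type groups packed around the axis, with only a hydrogen at C6, and concluded that the molecule could not rest flat. The forecaster pictured strongly twisted rings at the start, stopping short of perpendicular, since H4 could lean toward O7, O9 or the face of the opposite ring and pull the angle in somewhat. In the flat passage, the costly contact seemed to be the oxygen on C10 pressing on O9, with the neighbouring hydroxyl buttressing the former and the fused ring holding the latter rigid. H6 pressing on the hydroxyl at O7 looked like the lesser problem, and the forecaster reasoned that the central bond had to stretch and both rings had to bend. Some relief seemed available, as oxygen is small and O9 is tied back by its ring geometry. In the gas phase, H4 could also rotate toward O9 and turn a repulsive contact into a short, strong hydrogen bond, while the hydrogen on O7 swung away from H6. The forecaster therefore settled on a moderate barrier, clearly below that of a biaryl with bulky groups beside the axis.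

Now the calculation, starting with the geometry. In the starting form the angle between the two ring planes is about 65°, at the top of the barrier 4°, in the final form about 70°. For the twist at the start the guess came to 62°, about 3° too narrow. Next comes the passage itself. At the top of the barrier C10 faces C8 and C6 faces C2. At the top of the barrier H4···O9 measures 1.6 Å; it is 2.8 Å in the starting form and 2.8 Å in the final form. Where C10 passes C8, H4···O9 closes to 1.58 Å at the top of the barrier. At the top of the barrier, where C6 meets C2, H6···O7 is down to 1.89 Å. Then the backbone readings. C5-C1 reads 1.53 Å at the top of the barrier, against 1.49 Å in the starting form and 1.49 Å in the final form. The angle C5-C1-C8 reads 128° at the top of the barrier, against 121° in the starting form and 121° in the final form. At the top of the barrier the torsion C10-C5-C1-C2 comes to -179°.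

Now the energy. The measure is gas-phase electronic energy, from the starting form. The calculation returns a 22.7 kcal/mol barrier. The path started from one initial conformer. The guess of 14.0 kcal/mol for the barrier came out 8.7 kcal/mol too low. The potential imitates ωB97M-V with def2-TZVPD. The end minus the start is 0.1 kcal/mol, too little to call one the lower. A second flat form, C10 beside C2, was left out.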